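The drawn reactant, `O=[S:4]1(=O)[CH2:9][CH:8]=[C:6](Oc2ccccc2)[CH2:3]1`, is a five-membered ring holding one sulfur atom. S4 carries two oxygens and has a methylene carbon on each side, C3 and C9. C6 bears the phenoxy group and is bound to C3 and doubly bound to C8. C8 carries one hydrogen and links on to C9.

What has to change on the way to the products? C9-S4 and C3-S4 break and sulfur dioxide leaves. C9-C8 and C6-C3 rise to double bonds, and C8-C6 drops to a single bond. The organic product is the diene `C=CC(=C)Oc1ccccc1`.

How would such a ring come apart? The forecaster reasoned that the electrons would flow in a closed cycle through one pericyclic transition state. It expected a single concerted event with no intermediate, in one stage.

Which carbon-sulfur bond should give way sooner? The forecaster reasoned that the ring would be nearly symmetric, with the phenoxy group on C6 as the one perturbation. It thought that the lone pair on the phenoxy oxygen would conjugate with the developing C6-C3 double bond. It reasoned that this gain would come only as C3 pulled away from S4. It assumed that the effect would stay slight, with the oxygen on the central carbon of the emerging allylic fragment. The forecaster expected C3-S4 to lengthen ahead of C9-S4 all the same.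

How high should the climb be, and where should its top lie? The forecaster argued that two strong carbon-sulfur bonds would have to stretch at once while the pi system reorganised. It expected the phenoxy group to lower the barrier slightly. It judged that the carbon-sulfur bonds at the transition state would be stretched and still unbroken. The forecaster expected a central transition state on that account.

Now the path itself. Barriers are counted from the minimum at the reactant end of the path; unless something else is named they are given in electronic energy, in the gas phase, at B3LYP-D3(BJ)/def2-SVP. In what follows, bond orders are Wiberg bond orders in the IAO basis and charges are IAO charges.

Does the path pass through one stage or several? The blind forecast that the path would run in one stage holds: the path has a single stage.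

The two carbon-sulfur bonds are the place to watch in the molecule: at 2% of the stretch of the path in which the bonds change the electronic energy at B3LYP-D3(BJ)/def2-SVP in the gas phase is 4.3 kcal/mol above the minimum at the reactant end of the path, with C9-S4 at 1.90 Å (bond order 0.70), C3-S4 at 1.86 Å (0.71).

Where does the top of the climb lie? The transition state lies at 48% of the stretch of the path in which the bonds change. The blind forecast that the transition state would be central holds: judged by how far the bond changes have come, the transition state is central.

How high is that top? The calculation finds a barrier in electronic energy above the minimum at the reactant end of the path at B3LYP-D3(BJ)/def2-SVP in the gas phase that comes to 16.3 kcal/mol. Beside it stands a barrier in electronic energy above the minimum at the reactant end of the path at ωB97M-V/def2-TZVP//B3LYP-D3(BJ)/def2-SVP in the gas phase that comes to 32.1 kcal/mol. As for the height of the climb, the blind forecast of 34.0 kcal/mol for the barrier in electronic energy above the minimum at the reactant end of the path at B3LYP-D3(BJ)/def2-SVP in the gas phase was 17.7 kcal/mol too high.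

The next place to look lies on the product side of the summit. The same two bonds are again the ones to read: at 75% of the stretch of the path in which the bonds change the electronic energy at B3LYP-D3(BJ)/def2-SVP in the gas phase is 11.3 kcal/mol above the minimum at the reactant end of the path, with C9-S4 at 2.70 Å (bond order 0.10), C3-S4 at 2.39 Å (0.24).

Do the two carbon-sulfur bonds change in step or one after the other? C9-S4 is further along than C3-S4 at the transition state. Over the whole stretch, C9-S4 is half changed at 41% of the stretch of the path in which the bonds change, and C3-S4 is half changed at 55% of that stretch. The blind forecast that C3-S4 would change before C9-S4 along the path has the numbers leaning against it: they put C9-S4 ahead, though not by enough on every measure for a firm call.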